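The question is how high the barrier of this step is and what the changing bonds look like at its transition state.

The forecaster could see the two structures, the bonds that change, the level, the medium and what was asked; it could see no number of the calculation. As drawn, from left to right, this step is a 1,3-dipolar cycloaddition of a nitrile oxide to an alkyne. Partner A is `[O-:9][N+:5]#[C:3]Cl`, which bears C3, N5 and O9, and partner B is `CC[C:1]#[C:7]C(=O)OC`, which bears C1 and C7. In partner A a chlorine stands on C3, C3 is joined to N5 by a triple bond, and N5 carries O9 with its negative formal charge. In partner B an ethyl group stands on C1, an ester group stands on C7, and C1 and C7 share a triple bond. Two bonds form, C3-C1 and O9-C7, and the product holds a ring of five atoms: C1, C3, N5, O9 and C7.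

The forecaster reasoned that two weak pi bonds would be traded for two sigma bonds. It concluded that the step should release a great deal of energy, so the transition state should stand on the early side. The forecaster expected the forming bonds to be still long at that point.

The forecaster mistakenly thought the ester group would make C7 the electrophilic end of the alkyne, though that end is in fact the far carbon, C1. It thought that O9 would be the nucleophilic end of the dipole, so, on its mistaken view of the alkyne, pairing O9 with C7 should be the electronically sensible choice. The forecaster argued that the carbon-carbon bond should have the better orbital overlap. It expected C3-C1 to be the shorter of the two at the saddle point and O9-C7 to be somewhat longer.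

The forecaster reasoned that a reactive dipole and an alkyne with an ester group should help the step. It judged that an internal alkyne should hinder the step and that the chlorine would give little acceleration. The forecaster concluded with a figure for each of the two lengths and for the barrier above the complex of the two partners.

Take the carbon-carbon bond. The optimised saddle point has C3-C1 measuring 2.25 Å at the transition state. The forecast of 2.20 Å for C3-C1 was 0.05 Å too short, which counts as a hit. The same structure also has O9-C7 measuring 2.44 Å. The forecast of 2.40 Å for O9-C7 was 0.04 Å too short, which counts as a hit. For comparison, the finished ring has C3-C1 measuring 1.43 Å at the product end of the path and O9-C7 measuring 1.35 Å.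

The charges are IAO charges and the bond orders are of Wiberg's kind, in the IAO basis, at B3LYP-D3(BJ)/def2-SVP. How far have the bonds come at the saddle point? The new bonds show C3-C1 with a bond order of 0.24 at the transition state and O9-C7 with a bond order of 0.15. Within the two partners the calculation has N5-O9 with a bond order of 1.45, C3-N5 with a bond order of 2.06 and C1-C7 with a bond order of 2.52. C3-C1 has covered 20% of the way to its product bond order, and O9-C7 has covered 14% of the way to its product bond order. On average the two forming bonds stand at 17% of their change in bond order, and the optimised structure carries a synchronicity of 0.81 at the transition state. Along the path the bonds change in one stage. The blind forecast that the transition state would be early holds: this is an early transition state.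

Now the energies. Unless something else is named, an energy here is an electronic energy at ωB97M-V/def2-TZVP on geometries from B3LYP-D3(BJ)/def2-SVP in the gas phase, and a barrier is counted from the complex of the two partners. Each partner pays for reaching its shape at the saddle point, and the electronic distortion energy of partner A at B3LYP-D3(BJ)/def2-SVP in the gas phase, 12.3 kcal/mol, is larger than that of partner B, 5.7 kcal/mol. Against this stands an electronic interaction energy of -12.0 kcal/mol between the two distorted partners at the transition state at B3LYP-D3(BJ)/def2-SVP in the gas phase. For the frontier orbitals, the gap from the HOMO of partner A to the LUMO of partner B at B3LYP-D3(BJ)/def2-SVP, 6.2 eV, is smaller than the gap from the HOMO of partner B to the LUMO of partner A at B3LYP-D3(BJ)/def2-SVP, 6.6 eV. The step as a whole has a reaction energy of -91.4 kcal/mol in electronic energy between the minima at the two ends of the path at ωB97M-V/def2-TZVP//B3LYP-D3(BJ)/def2-SVP in the gas phase.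

The height of the barrier remains. The barrier in electronic energy above the complex of the two partners in the gas phase, always with the saddle point and the minima on both sides as optimised at B3LYP-D3(BJ)/def2-SVP, comes to 13.2 kcal/mol at B3LYP-D3(BJ)/def2-SVP, 13.0 kcal/mol at B3LYP-D3(BJ)/def2-TZVP, 12.9 kcal/mol at PBE0-D3(BJ)/def2-SVP, 16.5 kcal/mol at ωB97X-D/def2-TZVP and 15.4 kcal/mol at ωB97M-V/def2-TZVP. The blind forecast of 15.0 kcal/mol for the barrier in electronic energy above the complex of the two partners at ωB97M-V/def2-TZVP//B3LYP-D3(BJ)/def2-SVP in the gas phase was 0.4 kcal/mol too low, which counts as a hit.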